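`O=C[C:4]([CH:5]=[CH2:3])=[CH2:1].CC(=O)OC[CH:7]=[O:8]`

One group is swapped and nothing else: the group on C4 of the diene is a formyl group in `C=CC(=C)C=O` and a bromo group in `C=CC(=C)Br`. Each diene meets the same aldehyde, `CC(=O)OC[CH:7]=[O:8]`, which carries an acetoxymethyl group on C7. I draw the formyl reaction as `O=C[C:4]([CH:5]=[CH2:3])=[CH2:1].CC(=O)OC[CH:7]=[O:8]>>CC(=O)OC[C@H:7]1[CH2:3][CH:5]=[C:4](C=O)[CH2:1][O:8]1` and the bromo reaction as `Br[C:4]([CH:5]=[CH2:3])=[CH2:1].CC(=O)OC[CH:7]=[O:8]>>CC(=O)OC[C@H:7]1[CH2:3][CH:5]=[C:4](Br)[CH2:1][O:8]1`. Reading the drawings the way I read any cycloaddition, two bonds form: C3-C7 joins the vinyl end of the diene to the aldehyde carbon, and C1-O8 joins the methylene end to the aldehyde oxygen. C3-C5 drops to a single bond, C4-C1 drops to a single bond, C7-O8 drops to a single bond, and C5-C4 rises to a double bond. The product is a ring of six atoms, five carbons and O8, and the swapped group stays on C4, now on the ring double bond.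

Now, where does the swap sit? C4 gains no new bond itself. It is bonded directly to C1, one end of C1-O8, and it stands two bonds away from C3, one end of C3-C7. That leaves three questions for me. What does the swap do to the barrier? What does it do to C1-O8, the new bond beside the changed group? And what happens at C3-C7, down the chain?

Here the level is ωB97M-V/def2-TZVP//B3LYP-D3(BJ)/def2-SVP in the gas phase, energies are told in electronic energy and a barrier is measured from the separated molecules, save where something else is named. In the calculation, from the bromo member to the formyl member the barrier in electronic energy above the separated molecules at ωB97M-V/def2-TZVP//B3LYP-D3(BJ)/def2-SVP in the gas phase goes down by 4.6 kcal/mol, from 24.7 kcal/mol to 20.1 kcal/mol.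

Start with the new bond beside the changed group. In the optimised structures, C1-O8 at the transition state of the formyl member, 1.96 Å, is shorter than that bond at the transition state of the bromo member, 2.02 Å. Then comes the new bond at the other end of the diene, where C3-C7 at the transition state of the bromo member, 2.04 Å, is shorter than that bond at the transition state of the formyl member, 2.10 Å.

Distances tell me only part of what I want from a transition state, and bond orders tell me how far each bond has come. The bond orders are of Wiberg's kind, in the IAO basis, at B3LYP-D3(BJ)/def2-SVP. How far have the two new bonds got? As computed, the mean share of their change in bond order that the two forming bonds have made at the transition state of the bromo member, 42%, and that at the transition state of the formyl member, 41%, are about the same. How evenly do they change? Synchronicity is the measure of that, and the synchronicity at the transition state of the bromo member, 0.90, is smaller than that at the transition state of the formyl member, 0.98. Looking at the formyl member alone, at the transition state of the formyl member, C3-C7 and C1-O8 are about equally far along. Where do the two saddle points stand on the road from the starting materials to the ring? In the calculation, the transition state is central in both members.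

Where does each reaction end? For the two rings, the reaction energy in electronic energy between the separate, relaxed molecules of the two sides at ωB97M-V/def2-TZVP//B3LYP-D3(BJ)/def2-SVP in the gas phase for the bromo member, -30.0 kcal/mol, is higher than that for the formyl member, -32.3 kcal/mol. Back to the barriers once more, the barrier in electronic energy above the separated molecules at B3LYP-D3(BJ)/def2-SVP in the gas phase for the formyl member, 14.7 kcal/mol, is lower than that for the bromo member, 18.9 kcal/mol.

Does the C1-O8 distance at the transition state go along with the barrier in this pair?

In this pair the lower barrier in electronic energy above the separated molecules at ωB97M-V/def2-TZVP//B3LYP-D3(BJ)/def2-SVP in the gas phase goes with the shorter C1-O8 distance at the transition state.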